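`C/[CH:9]=[NH+:3]\[CH-:4]N.N[CH:8](N)N`

The bonds to be made are C8-C4 and C9-H8 and the bond to be broken is C8-H8, in the reaction `C/[CH:9]=[NH+:3]\[CH-:4]N.N[CH:8](N)N>>C[CH2:9][NH:3][CH:4](N)[C:8](N)(N)N`. The bonds that change in this step: a carbon-carbon bond forms, a carbon-hydrogen bond forms, a carbon-hydrogen bond breaks and a carbon-nitrogen double bond becomes a single bond; the members of its class, steps that start from two molecules, drawn from a public data set and recomputed here, share this pattern. Of a structure only the changing bonds, and which of them have an atom in common, decide on membership; 10 non-hydrogen atoms is the largest member's size.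

One molecule is an open chain of five non-hydrogen atoms, running from a methyl group through C9, N3 and C4 to an amino group. C9 bears the methyl group and one hydrogen, and a double bond joins it to N3. N3 carries one hydrogen and a formal positive charge. C4 carries one hydrogen, the amino group and a formal negative charge, and a single bond joins it to N3. The two formal charges cancel, and the molecule is neutral overall. The other molecule is triaminomethane, in which C8 bears three amino groups and one hydrogen, H8. C8 is the atom shared by C8-H8 and C8-C4, and C9 is the atom shared by C9-H8 and C9-N3. The hydrogen H8 passes from C8 to C9, C8 bonds to C4, and C9-N3 drops to a single bond. The product is an open chain free of formal charges, in which C9 bears two hydrogens, C4 bears C8, and N3 is an amine nitrogen.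

Counted from the separated molecules: electronic energies, gas phase, geometries from B3LYP-D3(BJ)/def2-SVP throughout. The barrier of this step: 20.6 kcal/mol at B3LYP-D3(BJ)/def2-SVP; 29.3 kcal/mol at ωB97M-V/def2-TZVP; the move, +8.7 kcal/mol. Its class, 78 steps computed alike, has a median of +3.1 kcal/mol for that change, with eight of ten from +1.0 kcal/mol to +6.3 kcal/mol: this step lies over the upper end of that span. Here the allowance outweighs the class's median move, +3.1 kcal/mol; the barrier at ωB97M-V/def2-TZVP of a next step computed alike is estimated by its barrier at B3LYP-D3(BJ)/def2-SVP with the class's median added, give or take 3.2 kcal/mol: eight of ten or more of the counted steps lay inside. Taken as it is, this step's barrier at B3LYP-D3(BJ)/def2-SVP misses the one at ωB97M-V/def2-TZVP by 8.7 kcal/mol; with the median added the sum reads 23.7 kcal/mol and misses by 5.6 kcal/mol: outside the allowance. This step is one of the 78 steps counted.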